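Student: When someone quotes "the barrier" of this rearrangement, which number is meant?

Tutor: Let us start from the structures as drawn. The reactant `C1COC(/[CH:6]=[CH:4]/[CH2:7][O:8][CH:2]=[CH2:9])O1` has a vinyl group, C2 and C9, on the oxygen O8. O8 is bonded to the methylene carbon C7, and C7 is joined through C4 to C6. C6 carries a five-membered ring with two oxygen atoms. In the product `C1COC([C@@H:6]([CH2:9][CH:2]=[O:8])[CH:4]=[CH2:7])O1` the bond C9-C6 forms and O8-C7 breaks. C2-O8 rises to a double bond, and C7-C4 rises to a double bond. C9-C2 drops to a single bond, and C4-C6 drops to a single bond. The reacting atoms form a ring of six atoms at the transition state, in the chair shape.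

The forecaster reasoned that the ring substituent on C6 is not conjugated with the alkene. It thought that this group would stabilise neither the reactant nor the transition state strongly. The barrier was therefore expected to lie close to that of the unsubstituted parent system. For the reaction energy, the forecaster argued that turning the enol ether into an aldehyde should be strongly favourable. It expected the change from an internal to a terminal alkene to take some of that back.

Now an energy is needed, and with it a convention: the level is ωB97M-V/def2-TZVP//B3LYP-D3(BJ)/def2-SVP in the gas phase and the energies are given in electronic energy, unless something else is named; a barrier is counted from the reactant at its lowest located minimum. For the climb to the saddle point the calculation finds a 32.9 kcal/mol barrier in electronic energy above the reactant at its lowest located minimum at ωB97M-V/def2-TZVP//B3LYP-D3(BJ)/def2-SVP in the gas phase. On that height, the blind forecast of 27.5 kcal/mol for the barrier in electronic energy above the reactant at its lowest located minimum at ωB97M-V/def2-TZVP//B3LYP-D3(BJ)/def2-SVP in the gas phase was 5.4 kcal/mol too low. Across the whole step it gives a reaction energy of -19.9 kcal/mol in electronic energy between the separate, relaxed molecules of the two sides at ωB97M-V/def2-TZVP//B3LYP-D3(BJ)/def2-SVP in the gas phase. The blind forecast of -16.0 kcal/mol for the reaction energy in electronic energy between the separate, relaxed molecules of the two sides at ωB97M-V/def2-TZVP//B3LYP-D3(BJ)/def2-SVP in the gas phase was 3.9 kcal/mol too high.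

Next, the kind of energy. Zero-point energy is the vibrational energy that a molecule keeps even in its lowest vibrational state. Adding it, going from electronic energy to electronic energy with zero-point energy at B3LYP-D3(BJ)/def2-SVP in the gas phase lowers the barrier, counted from the reactant at its lowest located minimum, by 1.4 kcal/mol. One step on, going from electronic energy to enthalpy at B3LYP-D3(BJ)/def2-SVP in the gas phase lowers the barrier, counted from the reactant at its lowest located minimum, by 1.8 kcal/mol. For the harmonic free energy, going from electronic energy to free energy (harmonic, 1 atm) at B3LYP-D3(BJ)/def2-SVP in the gas phase moves the barrier, counted from the reactant at its lowest located minimum, by 0.1 kcal/mol, which counts as about the same.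

Then the level of theory, with the structures left untouched: on the geometries optimised at B3LYP-D3(BJ)/def2-SVP, the saddle point's and those of the minima on both sides, the barrier in electronic energy above the reactant at its lowest located minimum in the gas phase comes to 27.6 kcal/mol at B3LYP-D3(BJ)/def2-SVP, 26.9 kcal/mol at B3LYP-D3(BJ)/def2-TZVP, 30.5 kcal/mol at PBE0-D3(BJ)/def2-SVP and 32.9 kcal/mol at ωB97M-V/def2-TZVP. With the other functional, going from B3LYP-D3(BJ)/def2-SVP to PBE0-D3(BJ)/def2-SVP//B3LYP-D3(BJ)/def2-SVP, in electronic energy in the gas phase, raises the barrier, counted from the reactant at its lowest located minimum, by 2.9 kcal/mol. With the other basis set, going from B3LYP-D3(BJ)/def2-SVP to B3LYP-D3(BJ)/def2-TZVP//B3LYP-D3(BJ)/def2-SVP, in electronic energy in the gas phase, moves the barrier, counted from the reactant at its lowest located minimum, by 0.8 kcal/mol, which counts as about the same. Back at the convention's level, treating the low modes separately leaves a 32.5 kcal/mol barrier in free energy (low modes after Grimme, 1 atm) above the reactant at its lowest located minimum at ωB97M-V/def2-TZVP//B3LYP-D3(BJ)/def2-SVP in the gas phase.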